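The forecaster could see the structures and was told which bonds change; it could see no number of the calculation. Let us write the reaction on the board: `CN1C[C@H]2CC[C@]1([C@H](NC(=O)c1c(Cl)ccn[c:5]1[Cl:3])c1ccccc1)CC2.c1cc[c:1]([O-:6])cc1>>CN1C[C@H]2CC[C@]1([C@H](NC(=O)c1c(Cl)ccn[c:5]1[O:6][c:1]1ccccc1)c1ccccc1)CC2.[Cl-:3]`. The step is an attack of an anionic nucleophile at a halogen-bearing aromatic carbon.

What can we read off the drawing? O6 carries the negative charge of the phenoxide and is bonded to C1. C5 is a ring carbon of the substrate, bonded to the ring nitrogen and to Cl3. The amide group stands on the neighbouring ring carbon, and a second chlorine stands on the ring carbon on the far side of that one. Across the drawing, C5-O6 forms and C5-Cl3 breaks.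

The forecaster reasoned that the ring nitrogen, the second chlorine and the amide carbonyl would activate C5. A bare phenoxide should bind strongly to the amide nitrogen-hydrogen group through a weak contact, and much of that binding should be lost as charge moves into the ring. The forecaster thought that O6 could keep that contact during the attack, and it expected this to soften the penalty. The forecaster judged phenoxide a weak, delocalised nucleophile that should pay a real price at the ring. Chloride should leave more readily than phenoxide, so any addition intermediate should be shallow or absent. The forecaster pictured a single transition state with C5-O6 well formed and C5-Cl3 stretched only moderately. The forecaster concluded that the strong binding and the weak nucleophile would push the barrier up, and it expected the activated ring and the kept contact to hold it in check.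

Now we turn to the calculation. The energies and coordinates come from a neural network potential named OrbMol v2. The zero is the partners' complex, in gas-phase electronic energy.

For the height of this step, the computation returns a 23.2 kcal/mol barrier. The blind forecast of 17.0 kcal/mol for the barrier proved 6.2 kcal/mol too low. Beside that barrier we write a reaction energy of -22.6 kcal/mol between the path's two minima, the products lying together as one complex. The barrier starts from one conformer and arrangement of the partners, and a lower one is not ruled out.

Next comes the bonding around C5 and O6. The charges and the Wiberg bond orders are from GFN2-xTB. The saddle point has C5-O6 with a bond order of 0.53 in the transition state, C5-Cl3 with a bond order of 0.85 and C1-O6 with a bond order of 1.12.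

Let us put the distances up next. The computed saddle point shows C5-O6 at 1.75 Å in the transition structure. The guess of 1.85 Å for C5-O6 proved 0.10 Å too long. The product has a C5-O6 distance of 1.36 Å in the path's last minimum. On the chlorine side, the reactant has a C5-Cl3 separation of 1.74 Å at the path's reactant end, and the saddle point has C5-Cl3 measuring 1.83 Å at the saddle point. The forecast of 2.00 Å for C5-Cl3 came out 0.17 Å too long. The potential imitates ωB97M-V/def2-TZVPD. A shift fitted to DFT on similar steps lowered the energy of the saddle point by three tenths of a kcal/mol. The drawing leaves out a hydrogen bond from a hydrogen on nitrogen of the substrate to O6, present at the start and at the saddle point.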